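Let me read the drawing. `C[C:2]#[CH:8].C[Si](C)(C)C[S:1][OH:5]>>C[Si](C)(C)C[S@:1]([C:2](C)=[CH2:8])=[O:5]`

On the left stand two molecules. One is an alkyne of three carbons. C2 carries a methyl group. C8 is the terminal carbon and keeps one hydrogen of its own. C2 and C8 share a triple bond. The other molecule is a chain. A silicon atom with three methyl groups sits on a methylene carbon, and that carbon sits on S1. S1 holds O5 by a single bond. H5 sits on O5.

On the right stands one molecule. S1 now carries the same methylene group, O5 and C2. C2 keeps its methyl group and is drawn double to C8. C8 now carries two hydrogens, and H5 is one of them.

As drawn, from left to right, this step is a syn addition of a sulfenic acid to an alkyne over five centres, giving the vinyl sulfoxide.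

I list what changes. C8-H5 forms. C2-S1 forms. O5-H5 breaks. So H5 leaves O5 for C8, and S1 takes up C2. O5 stays on S1, and as drawn S1-O5 goes from single to double while C2-C8 goes from triple to double. The atoms to watch are H5, O5, C8, C2 and S1.

I fix the conventions now. The level is B3LYP-D3(BJ)/def2-SVP in the gas phase, the energies are given in electronic energy and a barrier is counted from the complex of the two partners, unless something else is named. Bond orders are Wiberg bond orders in the IAO basis.

I begin with H5 and its neighbours O5 and C8, then with C2 and S1. At 4% of the stretch of the path in which the bonds change, the electronic energy at B3LYP-D3(BJ)/def2-SVP in the gas phase is 6.2 kcal/mol above the complex of the two partners, with C8-H5 at 1.86 Å (bond order 0.08), C2-S1 at 2.80 Å (0.06), O5-H5 at 0.99 Å (0.78).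

Where does the transition state lie? 49% of the stretch of the path in which the bonds change lies before the transition state. How far have the bond changes come there? Judged by how far the bond changes have come, the transition state is early. How high is it? The calculation gives a barrier of 15.9 kcal/mol in electronic energy above the complex of the two partners at B3LYP-D3(BJ)/def2-SVP in the gas phase. Beside it stands a barrier of 19.7 kcal/mol in electronic energy above the complex of the two partners at ωB97M-V/def2-TZVP//B3LYP-D3(BJ)/def2-SVP in the gas phase.

H5 is the atom I follow next. Do O5-H5 and C8-H5 change together or one after the other? Along the path O5-H5 and C8-H5 change together. Which of the two has come further at the transition state? At the transition state, O5-H5 and C8-H5 are about equally far along. The path runs in one stage.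

I turn to C2-S1, O5-H5 and C8-H5 once more. At 96% of the stretch of the path in which the bonds change, the electronic energy at B3LYP-D3(BJ)/def2-SVP in the gas phase is 11.2 kcal/mol below the complex of the two partners, with C8-H5 at 1.10 Å (bond order 0.89), C2-S1 at 2.02 Å (0.76), O5-H5 at 1.95 Å (0.05). At 96% of that stretch the path is not yet at its end: the energy there lies 6.8 kcal/mol above the minimum at the product end of the path. The computed step has a reaction energy that comes to -18.0 kcal/mol in electronic energy between the minima at the two ends of the path at B3LYP-D3(BJ)/def2-SVP in the gas phase.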